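At the reactant end of the path every bond stands as drawn on the left of this reaction: `CS[C:4]([O:7][C@@H:3](CC1OCCO1)[CH2:8]C)=[S:5]>>C/[CH:8]=[CH:3]/CC1OCCO1.CS[C:4](=[O:7])[SH:5]`. The step drawn here, read from left to right, is a Chugaev elimination.

On the left is one molecule. C4 carries a methylthio group, a double bond to S5 and a single bond to O7. O7 is bonded to C3, a carbon with one hydrogen of its own. C3 also bears C8 and a methylene group, and that methylene group is attached to a five-membered ring holding two oxygen atoms. C8 bears a methyl group and, among its hydrogens, H8.

On the right stand two molecules. H8-S5 forms, H8-C8 breaks and C3-O7 breaks. C8-C3 rises to a double bond, drawn trans, with the methyl group on C8 and the methylene group on C3. O7-C4 rises to a double bond and C4-S5 drops to a single bond, so the other molecule has C4 joined to O7, S5 and the methylthio group, with the former H8 on S5. In the transition state the reacting atoms H8, S5, C4, O7, C3 and C8 form a ring of six atoms.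

Two conventions come in here. Energies are given in electronic energy at B3LYP-D3(BJ)/def2-SVP in the gas phase and a barrier is counted from the minimum at the reactant end of the path, unless something else is named. Bond orders are Wiberg bond orders in the IAO basis and charges are IAO charges. The distances to watch are those of H8-S5, H8-C8 and C3-O7: the point at 4% of the stretch of the path in which the bonds change has an electronic energy at B3LYP-D3(BJ)/def2-SVP in the gas phase of 19.5 kcal/mol above the minimum at the reactant end of the path, with 2.26 Å for H8-S5 (bond order 0.04), 1.10 Å for H8-C8 (0.89), 1.62 Å for C3-O7 (0.77).

Where does the transition state lie? 52% of the stretch of the path in which the bonds change lies before the transition state. Judged by how far the bond changes have come at the transition state, 44% on average (under 40% early, over 60% late), the transition state is central; the per cent of the stretch says where it lies on the way, which is another measure.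

Do the three bonds H8-S5, H8-C8 and C3-O7 change together or one after the other? Along the path C3-O7 changes before H8-S5, and along the path C3-O7 changes before H8-C8. Each of the three has its own midpoint on the way: C3-O7 is half changed at 38% of the stretch of the path in which the bonds change, H8-C8 is half changed at 61% of that stretch, and H8-S5 is half changed at 63% of that stretch. The path has a single stage.

How high is the transition state? In the calculation the climb comes out as a 33.1 kcal/mol barrier at B3LYP-D3(BJ)/def2-SVP in the gas phase, in electronic energy, above the minimum at the reactant end of the path. Beside it stands a 38.3 kcal/mol barrier at ωB97M-V/def2-TZVP//B3LYP-D3(BJ)/def2-SVP in the gas phase, in electronic energy, above the minimum at the reactant end of the path.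

Back at the three bonds H8-S5, H8-C8 and C3-O7, the point at 52% of the stretch of the path in which the bonds change has an electronic energy at B3LYP-D3(BJ)/def2-SVP in the gas phase of 33.1 kcal/mol above the minimum at the reactant end of the path, with 1.86 Å for H8-S5 (bond order 0.28), 1.21 Å for H8-C8 (0.62), 2.13 Å for C3-O7 (0.27). The path goes on beyond the point at 52% of that stretch: the energy there is still 26.1 kcal/mol above the minimum at the product end of the path. The step as drawn has a 7.0 kcal/mol reaction energy at B3LYP-D3(BJ)/def2-SVP in the gas phase, in electronic energy, between the minima at the two ends of the path.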